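In `COC(=O)[C:6]([C:9](C(=O)C(F)(F)F)=[CH2:1])=[N+:5]=[N-:3]>>COC(=O)[C:6]1=[C:9](C(=O)C(F)(F)F)[CH2:1][N:3]=[N:5]1` the bond that has to be made is C1-N3, and no bond has to be broken outright.

The step drawn here, read from left to right, is a 1,5-electrocyclisation of a vinyldiazo compound to a 3H-pyrazole.

On the left stands an open-chain diazo compound. C6 carries the diazo group, with N5 bound to C6 and N3 at the end, a plus charge drawn on N5 and a minus charge on N3. C6 also carries a methyl ester group and is joined to C9 by a single bond. C9 bears a ketone whose other side is a trifluoromethyl group, and it has a double bond to C1, a methylene end with two hydrogens.

The five atoms N3, N5, C6, C9 and C1 form a chain on the left, and the new bond joins the two ends of that chain into a five-membered ring on the right. C1-C9 drops to a single bond, and C1 is then a ring methylene between C9 and N3. C9-C6 rises to a double bond, with the ester group at one end of it and the ketone at the other. Between C6 and N5 the drawing has a double bond on the left and a single bond on the right. The product is drawn with N3 and N5 doubly bonded to each other in the ring, and it has no formal charges.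

Only the level of the energy changes: the geometries are those of B3LYP-D3(BJ)/def2-SVP; the energies are electronic, in the gas phase; a reaction energy is the difference between the reactant and the product, each at its lowest located minimum.

For this step the calculation gives a reaction energy of 0.4 kcal/mol at B3LYP-D3(BJ)/def2-SVP and of -5.4 kcal/mol at ωB97M-V/def2-TZVP; the shift is -5.8 kcal/mol; the two levels give the reaction energy opposite signs.

Within the class, over 97 counted steps, the shift has its median at -6.7 kcal/mol; -7.8 kcal/mol to -5.7 kcal/mol holds eight of ten; this step, one of those counted, lies inside that span.

As to a further step of the class, the class's rule gives its reaction energy at ωB97M-V/def2-TZVP as the one at B3LYP-D3(BJ)/def2-SVP less 6.7 kcal/mol, allowing 1.1 kcal/mol (how far the span above reaches from its median); that margin is on the change of level alone.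

For this step the rule yields 0.4 kcal/mol less 6.7 kcal/mol, that is -6.3 kcal/mol, against -5.4 kcal/mol at ωB97M-V/def2-TZVP, 0.9 kcal/mol away, inside the margin.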